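On seeing the structures, the forecaster thought of a ring closure in which both new bonds are made in the same step. The starting materials are `N#CC[N:7]=[N+:4]=[N-:9]` and `O=C[CH:3]=[CH2:5]`, and the product is `N#CC[N:7]1[N:4]=[N:9][CH2:5][C@H:3]1C=O`. Read off the drawings, a chain of three nitrogen atoms meets a carbon-carbon double bond that carries an aldehyde group. N7 is the nitrogen that bears the cyanomethyl group, N4 is the middle nitrogen, and N9 is the free end of the chain. C3 is the carbon that carries the aldehyde group, and C5 is the methylene end of the alkene. In the product N7-C3 is a new bond, and N9-C5 is a new bond. The product ring holds five atoms. To fix the names, partner A is `N#CC[N:7]=[N+:4]=[N-:9]`, which bears N4, N7 and N9, and partner B is `[CH2:5]=[CH:3]C=O`, which bears C3 and C5.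

The forecaster reasoned that the filled orbital of the three-nitrogen chain would mix with the empty orbital of the alkene. It reasoned that the aldehyde group would pull density out of the double bond and bring that empty orbital down in energy. The empty orbital was expected to have its largest lobe on C5, and the filled orbital was mistakenly taken to be largest on N9, though in an azide such as this it is largest on the substituted nitrogen, N7. The forecaster concluded that the contact between N9 and C5 should be the tighter of the two at the saddle point, and that the one between N7 and C3 should be noticeably longer. It also thought that the aldehyde group on C3 would steady any charge or radical character building there. On the height of the climb, the forecaster argued that an alkene carrying an aldehyde group should react more easily than a plain alkene. It thought that the cyano group would make the nitrogen chain a poorer giver of electrons, which should keep the climb from being very small. The s-trans arrangement was expected to keep the aldehyde group pulling at full strength. Finally, the forecaster pictured the new bonds as still long and the nitrogen chain as only slightly bent, so that the saddle point should come early on the path.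

Now to the computed geometry. At the saddle point the reacting atoms form a ring of five atoms, and the aldehyde's carbonyl group is turned s-trans to the reacting C3-C5 double bond. The optimised structure has an N7-C3 distance of 2.15 Å at the transition state. For this contact, the forecast of 2.35 Å for N7-C3 was 0.20 Å too long. On the methylene side the calculation finds an N9-C5 distance of 2.09 Å. The forecast of 2.08 Å for N9-C5 was 0.01 Å too short, which counts as a hit. For scale, the finished ring shows an N7-C3 distance of 1.47 Å at the product end of the path and an N9-C5 distance of 1.48 Å.

The next question is how far the bonding has come at these distances. A word on terms: by bond order is meant the Wiberg bond order in the IAO basis, by charge the IAO charge, at B3LYP-D3(BJ)/def2-SVP. In the calculation, N7-C3 stands at 31% of its change in bond order at the transition state, and N9-C5 stands at 40% of its change in bond order. The three bonds inside the partners that give up computed bond order can be followed as well: the saddle point has N7-N4 with a bond order of 1.41, N4-N9 with a bond order of 2.11 and C3-C5 with a bond order of 1.49. N4-N9 is drawn as a double bond in both partner A and the product, so its fall shows only in the computed order. As to where on the path the saddle point lies, the blind forecast that the transition state would be early holds: the saddle point is early.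

What remains is the cost. Throughout, energies are given in electronic energy at ωB97M-V/def2-TZVP//B3LYP-D3(BJ)/def2-SVP in the gas phase, unless something else is named, and a barrier is counted from the separated molecules. Splitting the climb into its parts at the level of the geometry, the 22.7 kcal/mol of electronic energy to distort partner A, the 5.9 kcal/mol of electronic energy to distort partner B and the electronic interaction energy of -18.2 kcal/mol between them add up to the barrier of 10.4 kcal/mol in electronic energy above the separated molecules at B3LYP-D3(BJ)/def2-SVP in the gas phase. The ring closure as a whole comes with a -29.8 kcal/mol reaction energy in electronic energy between the separate, relaxed molecules of the two sides at ωB97M-V/def2-TZVP//B3LYP-D3(BJ)/def2-SVP in the gas phase. With the energies redone on the same geometries, the computed result is a barrier in electronic energy above the separated molecules at ωB97M-V/def2-TZVP//B3LYP-D3(BJ)/def2-SVP in the gas phase that comes to 16.5 kcal/mol. Against that figure, the blind forecast of 17.0 kcal/mol for the barrier in electronic energy above the separated molecules at ωB97M-V/def2-TZVP//B3LYP-D3(BJ)/def2-SVP in the gas phase was 0.5 kcal/mol too high, which counts as a hit.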